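What can be read off the drawing alone? The reactant is `C=NC(N)C(N)=C=N`, with labels `NC([N:9]=[CH2:5])[C:4](N)=[C:2]=[NH:6]`. N9 is an imine nitrogen, doubly bonded to the methylene carbon C5 and singly bonded to a saturated carbon that bears an amino group. That saturated carbon is joined to C4, which bears an amino group of its own. C4 is doubly bonded to C2, and C2 is doubly bonded to N6, which bears one hydrogen.

The product is `[H]/[N:6]=[C:2]1/[C:4](=[NH2+])[C@@H](N)[N:9]1[CH2-:5]`. The new bond C2-N9 forms. A ring of four atoms closes, made of C2, N9, the saturated carbon and C4. As drawn, C5-N9 drops to a single bond and C5 carries a negative formal charge. C2-C4 drops to a single bond as well, and the amino nitrogen on C4 becomes doubly bonded and carries a positive formal charge.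

What would one expect with no number at hand? The forecaster reasoned that the lone pair of N9 would attack C2 and push electron density along the chain toward C4. It reasoned that the product would be costly, with separated charges in a small ring and nothing to steady the negative charge on C5. From such a costly product the forecaster inferred that the transition state should lie toward the product side and that the barrier should be large. The forecaster thought that the bond formation and the shifts of pi density would go in a single motion, since nothing would be made and then broken in sequence.

Two conventions have to be fixed. On the energies, what follows is electronic energy at B3LYP-D3(BJ)/def2-SVP in the gas phase wherever nothing else is named, with each barrier counted from the minimum at the reactant end of the path. On the bonds, by bond order is meant the Wiberg bond order in the IAO basis.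

Now along the path, with the eye on the distance between C2 and N9. How close are the two atoms in the middle of the stretch, and what has that cost? 50% into the stretch of the path in which the bonds change, the electronic energy at B3LYP-D3(BJ)/def2-SVP in the gas phase stands at 19.9 kcal/mol above the minimum at the reactant end of the path; C2-N9 is 1.94 Å long (bond order 0.30).

Where does the top of the profile lie? The calculation finds that the transition state comes at 70% of the stretch of the path in which the bonds change. On its position: the blind forecast that the transition state would be late does not hold: judged by how far the bond changes have come, the transition state is central.

How high is that top? The calculation gives a barrier of 22.7 kcal/mol in electronic energy above the minimum at the reactant end of the path at B3LYP-D3(BJ)/def2-SVP in the gas phase. A second treatment on the same geometry gives a barrier of 28.3 kcal/mol in electronic energy above the minimum at the reactant end of the path at ωB97M-V/def2-TZVP//B3LYP-D3(BJ)/def2-SVP in the gas phase. On the height: the blind forecast of 40.0 kcal/mol for the barrier in electronic energy above the minimum at the reactant end of the path at B3LYP-D3(BJ)/def2-SVP in the gas phase came out 17.3 kcal/mol too high.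

What remains is the product end, where the ring bond is the thing to inspect. 98% into the stretch of the path in which the bonds change, the electronic energy at B3LYP-D3(BJ)/def2-SVP in the gas phase stands at 17.1 kcal/mol above the minimum at the reactant end of the path; C2-N9 is 1.51 Å long (bond order 0.89).

Do the bond changes come in separate episodes or in a single one? On the shape of the path: the blind forecast that the path would run in one stage holds: along the path the bonds change in one stage.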